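Let us start with what is on the board: `F[B:8](F)[CH2:7]/[CH:4]=[CH:1]/Br>>F[B:8](F)[C@@H:1](Br)[CH:4]=[CH2:7]`. On the left, the difluoroboryl group sits on the methylene carbon C7. C7 is bonded to C4, and C4 carries a double bond to C1, which bears the bromine and one hydrogen. On the right, boron and bromine share C1, and C4 and C7 are the two carbons of a terminal double bond. We can read the changes straight off the drawing: B8-C1 forms and B8-C7 breaks, while C7-C4 rises to a double bond and C4-C1 drops to a single bond.

As drawn, from left to right, this step is a 1,3-borotropic shift of an allylboron compound.

What would we say about the height of this step from the structures alone? The forecaster reasoned that the empty orbital on boron would interact with the pi system, and that the barrier would depend on the availability of that orbital. It reasoned that lone pairs on the two fluorines would donate into that orbital and would raise the barrier relative to alkyl-substituted boranes. The forecaster expected the bromine to withdraw density from the terminus, and its lone pairs might help with partial positive character along the allyl unit.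

And the two ends of the step? The forecaster thought that the carbon-bromine bond would be weaker on a saturated carbon than on a doubly bonded one. It also expected a terminal double bond to be less stabilized than an internal one. A bromine lone pair reaching the empty orbital on boron should offset some of this cost. The forecaster concluded that the step would be uphill.

Now we turn to the calculation. Unless something else is named, an energy here is an electronic energy at ωB97M-V/def2-TZVP on geometries from B3LYP-D3(BJ)/def2-SVP in the gas phase and a barrier is counted from the reactant at its lowest located minimum. For our saddle point it arrives at a barrier that comes to 34.3 kcal/mol in electronic energy above the reactant at its lowest located minimum at ωB97M-V/def2-TZVP//B3LYP-D3(BJ)/def2-SVP in the gas phase. The blind forecast of 22.0 kcal/mol for the barrier in electronic energy above the reactant at its lowest located minimum at ωB97M-V/def2-TZVP//B3LYP-D3(BJ)/def2-SVP in the gas phase lies 12.3 kcal/mol under the calculated value.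

We keep the structures and vary the method: on the geometries optimised at B3LYP-D3(BJ)/def2-SVP, the saddle point's and those of the minima on both sides, the barrier in electronic energy above the reactant at its lowest located minimum in the gas phase comes to 34.9 kcal/mol at B3LYP-D3(BJ)/def2-SVP, 36.9 kcal/mol at B3LYP/6-31G(d), 33.2 kcal/mol at ωB97X-D/def2-SVP, 35.5 kcal/mol at ωB97X-D/def2-TZVP and 34.3 kcal/mol at ωB97M-V/def2-TZVP. Let us hold these up one at a time against the method that made the geometries. Going from B3LYP-D3(BJ)/def2-SVP to B3LYP/6-31G(d)//B3LYP-D3(BJ)/def2-SVP, in electronic energy in the gas phase, raises the barrier, counted from the reactant at its lowest located minimum, by 2.0 kcal/mol. The next entry on the board is this: going from B3LYP-D3(BJ)/def2-SVP to ωB97X-D/def2-SVP//B3LYP-D3(BJ)/def2-SVP, in electronic energy in the gas phase, lowers the barrier, counted from the reactant at its lowest located minimum, by 1.7 kcal/mol. The third comparison stands beside it: going from B3LYP-D3(BJ)/def2-SVP to ωB97X-D/def2-TZVP//B3LYP-D3(BJ)/def2-SVP, in electronic energy in the gas phase, moves the barrier, counted from the reactant at its lowest located minimum, by 0.6 kcal/mol: the two values count as about the same.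

We then put a continuum around the molecule. The barrier, counted from the reactant at its lowest located minimum, falls by 1.7 kcal/mol on the way from the gas phase into a conductor-like polarizable continuum model of acetonitrile, at B3LYP-D3(BJ)/def2-SVP, in electronic energy. Beside it stands the second model of that solvent, where the barrier, counted from the reactant at its lowest located minimum, falls by 1.6 kcal/mol on the way from the gas phase into the SMD (solvation model based on density) continuum model of acetonitrile, at B3LYP-D3(BJ)/def2-SVP, in electronic energy. Then we take the other solvent: the barrier, counted from the reactant at its lowest located minimum, moves by 1.0 kcal/mol on the way from the gas phase into a conductor-like polarizable continuum model of toluene, at B3LYP-D3(BJ)/def2-SVP, in electronic energy: the two values count as about the same. Its second model closes the set: the barrier, counted from the reactant at its lowest located minimum, moves by 0.8 kcal/mol on the way from the gas phase into the SMD (solvation model based on density) continuum model of toluene, at B3LYP-D3(BJ)/def2-SVP, in electronic energy: the two values count as about the same.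

Where does the step lead? The path ends with a reaction energy of 0.5 kcal/mol in electronic energy between the minima at the two ends of the path at ωB97M-V/def2-TZVP//B3LYP-D3(BJ)/def2-SVP in the gas phase. The same path also carries a reaction energy of -0.3 kcal/mol in electronic energy between the minima at the two ends of the path at B3LYP-D3(BJ)/def2-SVP in the gas phase. The step has a reaction energy of 1.0 kcal/mol in electronic energy between the reactant and the product, each at its lowest located minimum at ωB97M-V/def2-TZVP//B3LYP-D3(BJ)/def2-SVP in the gas phase. As for the balance between the two ends, the blind forecast of 3.0 kcal/mol for the reaction energy in electronic energy between the reactant and the product, each at its lowest located minimum at ωB97M-V/def2-TZVP//B3LYP-D3(BJ)/def2-SVP in the gas phase lies 2.0 kcal/mol over the calculated value and counts as a hit.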